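`CC[C:9]#[N+:8][CH2-:7].C/[CH:2]=[CH:5]\[N+](=O)[O-]`

Which bonds between C9, C5, C7 and C2 have to be made, and which broken? Read the reaction as drawn: `CC[C:9]#[N+:8][CH2-:7].C/[CH:2]=[CH:5]\[N+](=O)[O-]>>CC[C:9]1=[N:8][CH2:7][C@H:2](C)[C@@H:5]1[N+](=O)[O-]`. As drawn, from left to right, this step is a 1,3-dipolar cycloaddition of a nitrile ylide to an alkene.

The new bonds are C9-C5 and C7-C2: two bonds form, one at each end of the ylide. And what is lost? No bond breaks outright, and C5-C2 drops to a single bond. Now look at the ylide, a chain of three atoms. C9 carries an ethyl group and a triple bond to N8, N8 carries the formal positive charge, and C7 is a methylene end with the formal negative charge. What does the alkene bring? You need to tell its two carbons apart: C2 bears a methyl group and one hydrogen, C5 a nitro group and one hydrogen, and the methyl and nitro groups are drawn on the same side of the double bond. On the right you have a single molecule, a five-membered ring of four carbons and one nitrogen. The triple bond of the ylide appears there as a carbon-nitrogen double bond, and the formal charges at N8 and C7 are gone. C2 and C5 are stereocentres in the ring.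

The comparison is of electronic energies in the gas phase; the two levels differ in how the energy is computed, not in the structures: the geometries are those of B3LYP-D3(BJ)/def2-SVP; each reaction energy is taken between the separate, relaxed molecules of the two sides. For this step the calculation gives a reaction energy of -65.2 kcal/mol at B3LYP/def2-SVP and of -73.0 kcal/mol at B3LYP-D3(BJ)/def2-SVP; the shift is -7.8 kcal/mol. Over 262 counted steps of this class, the median shift is -7.4 kcal/mol, with eight of ten between -9.0 kcal/mol and -6.1 kcal/mol; this step, one of those counted, lies inside that span. For a further step in this class, the class's rule gives that step's reaction energy at B3LYP-D3(BJ)/def2-SVP as the one at B3LYP/def2-SVP less 7.4 kcal/mol, allowing 1.6 kcal/mol, that span's farthest reach from its median; the margin tells how well the one level can stand in for the other in this class, not how accurate either is. For this step the rule yields -65.2 kcal/mol less 7.4 kcal/mol, that is -72.6 kcal/mol; at B3LYP-D3(BJ)/def2-SVP the calculation gives -73.0 kcal/mol, 0.4 kcal/mol away, inside the margin.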